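You asked: in this difluoromethyl triene, where can a methyl hydrogen go, and how high is the barrier on each path?

Start with what the drawing shows: `FC(F)/[C:1]([CH:9]=[CH2:10])=[CH:4]/[CH:8]=[CH:2]\[CH3:6]`. H6 is one of the three hydrogens of the methyl carbon C6, and C6 sits on C2. C2 is double-bonded to C8, C8 is joined to C4, and C4 is double-bonded to C1. C1 carries two groups, the difluoromethyl group and a vinyl group made of C9 and C10, and C10 is a methylene end. Each of the two paths breaks H6-C6 and forms one new bond to H6, so the question is where H6 lands.

One path is the one-five hydrogen shift to Z-alkene: `C=C/[C:1](C(F)F)=[CH:4]\[CH:8]=[CH:2]/[CH3:6]>>C=C[C@@H:1](C(F)F)/[CH:4]=[CH:8]\[CH:2]=[CH2:6]`. Here H6-C1 forms and H6-C6 breaks. C6-C2 rises to a double bond, C8-C4 rises to a double bond, C2-C8 drops to a single bond and C4-C1 drops to a single bond.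

The other path is the one-seven hydrogen shift to EZ-alkenes: `FC(F)/[C:1]([CH:9]=[CH2:10])=[CH:4]/[CH:8]=[CH:2]\[CH3:6]>>FC(F)[C:1](=[CH:9]/[CH3:10])/[CH:4]=[CH:8]\[CH:2]=[CH2:6]`. Here H6-C10 forms and H6-C6 breaks. C6-C2 rises to a double bond, C8-C4 rises to a double bond, C2-C8 drops to a single bond and C4-C1 drops to a single bond. In addition, C1-C9 rises to a double bond and C9-C10 drops to a single bond.

The forecaster reasoned that the extra flexibility of the longer chain would let its two ends approach each other more easily in the one-seven shift. It thought that a hydrogen landing on C1 would meet a carbon already carrying two groups, and that the vinyl group would lose its conjugation with the remaining diene. A hydrogen landing on C10 should meet the unsubstituted terminal carbon and leave a conjugated triene in the product. The forecaster argued that the difluoromethyl group would make C1 a poorer acceptor for a hydrogen with partial hydride character, which is probably mistaken, since that group withdraws electrons and should if anything make C1 a better one. The forecaster expected that the one-seven shift would have the lower barrier, and it guessed a definite size for the gap.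

Unless something else is named, barriers are counted from the reactant at its lowest located minimum and given in electronic energy, in the gas phase, at ωB97M-V/def2-TZVP//B3LYP-D3(BJ)/def2-SVP. As for the two barriers, the blind forecast that the one-seven hydrogen shift to EZ-alkenes path would have the lower barrier holds: the barrier in electronic energy above the reactant at its lowest located minimum at ωB97M-V/def2-TZVP//B3LYP-D3(BJ)/def2-SVP in the gas phase on the one-five hydrogen shift to Z-alkene path, 42.0 kcal/mol, is higher than that on the one-seven hydrogen shift to EZ-alkenes path, 27.7 kcal/mol. The blind forecast of 8.0 kcal/mol for the gap by which the one-seven hydrogen shift to EZ-alkenes path would lie below the other, both barriers taken in electronic energy above the reactant at its lowest located minimum at ωB97M-V/def2-TZVP//B3LYP-D3(BJ)/def2-SVP in the gas phase, came out 6.3 kcal/mol too small.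

Now let us walk to each transition state in turn, keeping an eye on the two bonds to H6. By bond order is meant the Wiberg bond order in the IAO basis, at B3LYP-D3(BJ)/def2-SVP.

Take the one-five hydrogen shift to Z-alkene path. Its saddle point shows 1.47 Å for H6-C1 and 1.42 Å for H6-C6 at the transition state of the one-five hydrogen shift to Z-alkene path. In bond order, H6-C1 has covered 47% of the way to its product bond order, and H6-C6 has covered 52% of the way to its product bond order. At the transition state of the one-five hydrogen shift to Z-alkene path, H6-C6 and H6-C1 are about equally far along.

Next comes the one-seven hydrogen shift to EZ-alkenes path, whose saddle point shows 1.37 Å for H6-C10 and 1.37 Å for H6-C6 at the transition state of the one-seven hydrogen shift to EZ-alkenes path. In bond order, H6-C10 has covered 48% of the way to its product bond order, and H6-C6 has covered 52% of the way to its product bond order. H6-C6 and H6-C10 are about equally far along at the transition state of the one-seven hydrogen shift to EZ-alkenes path. For the place of the saddle point on each path, the transition state is central in both paths.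

Back at the barriers, the one-seven hydrogen shift to EZ-alkenes path is favoured over the one-five hydrogen shift to Z-alkene path, of the paths computed. Between the two saddle points, the barrier in electronic energy above the reactant at its lowest located minimum at ωB97M-V/def2-TZVP//B3LYP-D3(BJ)/def2-SVP in the gas phase of the one-seven hydrogen shift to EZ-alkenes path lies 14.3 kcal/mol below that of the one-five hydrogen shift to Z-alkene path.

What can we see by setting the two saddle points side by side? Both paths break H6-C6, so that bond is the one to compare. H6-C6 at the transition state of the one-seven hydrogen shift to EZ-alkenes path, 1.37 Å, is shorter than that bond at the transition state of the one-five hydrogen shift to Z-alkene path, 1.42 Å. The share of its change in bond order that H6-C6 has made at the transition state of the one-five hydrogen shift to Z-alkene path, 52%, and that at the transition state of the one-seven hydrogen shift to EZ-alkenes path, 52%, are about the same.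

And what of the products on each path? The reaction energy in electronic energy between the reactant and the product, each at its lowest located minimum at ωB97M-V/def2-TZVP//B3LYP-D3(BJ)/def2-SVP in the gas phase on the one-five hydrogen shift to Z-alkene path, 4.6 kcal/mol, is higher than that on the one-seven hydrogen shift to EZ-alkenes path, -0.9 kcal/mol.

One further comparison remains for you to weigh against the barriers above: the barrier in electronic energy above the reactant at its lowest located minimum at B3LYP-D3(BJ)/def2-SVP in the gas phase on the one-seven hydrogen shift to EZ-alkenes path, 22.6 kcal/mol, is lower than that on the one-five hydrogen shift to Z-alkene path, 40.4 kcal/mol.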